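The dimethoxymethyl member is drawn as `COC(OC)[C@:8]1(C(F)(F)F)[CH2:4][C:7](=O)[O:2]1>>COC(OC)[C:8](C(F)(F)F)=[O:2].O=[C:7]=[CH2:4]`, and the acetoxymethyl member as `CC(=O)OC[C@:8]1(C(F)(F)F)[CH2:4][C:7](=O)[O:2]1>>CC(=O)OC[C:8](C(F)(F)F)=[O:2].O=[C:7]=[CH2:4]`.

Taken from left to right as drawn, each of the two reactions is a [2+2] cycloreversion of a beta-lactone to a ketene and a carbonyl compound.

The single change between the two reactions is the group on C8: a dimethoxymethyl group in the dimethoxymethyl member, an acetoxymethyl group in the acetoxymethyl member. In the dimethoxymethyl group, the carbon bonded to C8 bears two methoxy oxygens and one hydrogen. In the acetoxymethyl group, the carbon bonded to C8 is a methylene carbon that bears the oxygen of an acetate ester. The left-hand side of each reaction holds one molecule, a beta-lactone with a four-membered ring. The ring atoms are C8, C4, C7 and O2, in this sequence. The right-hand side holds two molecules: a ketone with C8 as its carbonyl carbon and O2 as its carbonyl oxygen, and ketene, made up of C4, C7 and the oxygen on C7. In both members C4-C8 breaks and O2-C7 breaks. C8-O2 rises to a double bond, and C4-C7 rises to a double bond. The changed group is bonded directly to C8 on each side, an atom whose bonds change: at the left C8 is a ring carbon of the beta-lactone, at the right the carbonyl carbon of the ketone.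

The four numbers rest on the structures optimised in the gas phase; for both members the reaction energy is taken between the separate, relaxed molecules of the two sides, right-hand side less left-hand side; the four reaction energies are electronic energies, computed at B3LYP-D3(BJ)/def2-SVP; which member has the lower, that is the more negative, reaction energy is said only for differences above 1.0 kcal/mol.

The dimethoxymethyl member's reaction energy in the gas phase amounts to 40.0 kcal/mol, the acetoxymethyl member's to 36.4 kcal/mol; the two differ by 3.6 kcal/mol, with the acetoxymethyl member the lower.

In a conductor-like polarizable continuum model of acetonitrile the reaction energy of the dimethoxymethyl member is 39.3 kcal/mol and that of the acetoxymethyl member 35.6 kcal/mol, so that the acetoxymethyl member lies 3.7 kcal/mol lower.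

The difference, the acetoxymethyl member's reaction energy less the dimethoxymethyl member's, is itself a reaction energy: that of a formal exchange, the acetoxymethyl member's reaction run forwards and the dimethoxymethyl member's run backwards.

The step from the gas phase to the conductor-like model of acetonitrile changes the reaction energy of the dimethoxymethyl member by -0.7 kcal/mol and that of the acetoxymethyl member by -0.8 kcal/mol; with its sign, the difference is -3.6 kcal/mol before and -3.7 kcal/mol after the change, 0.1 kcal/mol apart.

In this class, where 170 pairs of 138 reactions are counted, this change of medium shifts a reaction energy by 0.4 kcal/mol and the difference within a pair by 0.5 kcal/mol, median sizes; in eight pairs out of ten the difference changes by at most 1.0 kcal/mol; a lower member can be named in the gas phase in 136 pairs: in the conductor-like model of acetonitrile the same member is lower in 129, the other in none, and the call is too close in 7; the pairs counted for the class include this pair.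

For a pair of the class that was not counted, carry the difference in the gas phase over unchanged; eight times out of ten the difference in the conductor-like model of acetonitrile lies within 1.0 kcal/mol of that; of the 136 ranked pairs the ranking survives in 129; for a single reaction energy the median shift, 0.4 kcal/mol, is not above the 0.5 kcal/mol by which a difference changes; the 1.0 kcal/mol reflects how the differences scatter, not how accurate the continuum model is.

This pair's own difference changes by 0.1 kcal/mol between the two settings, within the rule's 1.0 kcal/mol; in the gas phase as in the conductor-like model of acetonitrile, the lower reaction energy belongs to the acetoxymethyl member.

How often such an estimate holds was counted on some computed cases of the class; for further cases it may hold less often.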